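`COC(=O)[c:7]1[cH:1][cH:4]o[cH:2]1.C[N:9]=[O:5]`

C2-N9 and C4-O5 are the two bonds that have to be made in `COC(=O)[c:7]1[cH:1][cH:4]o[cH:2]1.C[N:9]=[O:5]>>COC(=O)[C:7]1=[CH:1][C@@H:4]2O[C@H:2]1[N:9](C)[O:5]2`. The step drawn here, read from left to right, is a hetero-Diels-Alder reaction of a diene with a heterodienophile.

Which atoms of each molecule take part? C2 and C4 are the two ring carbons of the furan that are joined to its oxygen, and each carries one hydrogen. N9 and O5 are the doubly bonded pair of nitrosomethane, and N9 carries the methyl group.

What sits between C2 and C4? C7 is joined to C2 and bears the methyl ester group. C1 is joined to C4 and carries a hydrogen.

Which other bonds change as drawn? With the furan written in localised double bonds, C2-C7 drops to a single bond and C1-C4 drops to a single bond. C7-C1 rises to a double bond, and N9-O5 drops to a single bond.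

What is new in the product? It is a bridged bicycle: the furan oxygen spans C2 and C4, and the N9-O5 link spans them as well. C2 now bears N9, and C4 now bears O5; each keeps its hydrogen and is a stereocentre as drawn.

What shape has the transition state? It is endo, with the methyl group as the reference, and its reacting atoms form a ring of six atoms.

The two barriers told here count from the separated molecules; in this class two molecules meet at the saddle point; all at B3LYP-D3(BJ)/def2-SVP, geometries and harmonic frequencies too, as ideal gases at 298.15 K and 1 atm each. A Gibbs free energy of activation adds to the electronic barrier the changes in zero-point energy, thermal enthalpy and, times minus the temperature, entropy. This step has an electronic barrier of 11.4 kcal/mol; in free energy it stands at 27.7 kcal/mol: a correction of +16.3 kcal/mol. By itself the entropy term is +14.9 kcal/mol: two molecules that moved freely are one unit at the saddle point, and that motion is now vibration. 630 steps counted for the class: a median correction of +15.1 kcal/mol, four in five between +14.2 kcal/mol and +15.9 kcal/mol; this step's correction lies over that range. With 15.1 kcal/mol added, the electronic barrier met the barrier in free energy within 0.9 kcal/mol in at least four of five counted steps; the same serves for a further step of the class. On this step the rule predicts 26.5 kcal/mol, the calculation finds 27.7 kcal/mol, 1.2 kcal/mol away, outside the margin.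

How often such an estimate holds was counted on some computed cases of the class; for further cases it may hold less often.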